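`CC(=O)N[c:2]1o[cH:4][cH:6][cH:8]1.c1coc(C[CH:5]=[O:3])c1`

Look first at what sits on the reacting atoms, before any energy comes up. In `CC(=O)N[c:2]1[cH:8][cH:6][cH:4]o1` the amide nitrogen sits on C2, the ring oxygen joins C2 to C4, and C4 carries a hydrogen. The partner is an aldehyde that supplies C5 and O3, and next to C5 you find a methylene carbon in all four members.

Here is the reaction for the 2-furyl member: `CC(=O)N[c:2]1o[cH:4][cH:6][cH:8]1.c1coc(C[CH:5]=[O:3])c1>>CC(=O)N[C@:2]12O[C@H:4]([CH:6]=[CH:8]1)[C@H:5](Cc1ccco1)[O:3]2`. Which bonds change? C4-C5 forms and C2-O3 forms, and the reacting atoms close a ring of six atoms. In the drawing, C5-O3 drops to a single bond, C4-C6 drops to a single bond, C8-C2 drops to a single bond and C6-C8 rises to a double bond. These changes are the same in all four members.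

So what differs? You can read that off the four aldehydes: `[O:3]=[CH:5]Cc1ccco1`, `[O:3]=[CH:5]CF`, `COC(=O)OC[CH:5]=[O:3]` and `[O:3]=[CH:5]CC(F)F`. The furan partner stays the same, and the variation sits on the methylene carbon next to C5. In the fluoro member that carbon bears a fluorine, and in the methoxycarbonyloxy member it bears an oxygen of that group. Those two members form one pair as drawn, with a heteroatom on the methylene carbon. In the 2-furyl and the difluoromethyl members the methylene carbon bears another carbon, which makes them the second pair.

What could you forecast from this alone? The forecaster reasoned that the amide nitrogen pushes the diene, so the barrier should depend on how electron-poor the carbonyl is. The forecaster expected the methoxycarbonyloxy member to come lowest. Its oxygen should pull density from the carbonyl, and its own carbonyl group might reach the amide hydrogen of the furan partner. The difluoromethyl member should come next, with a strong pull from its fluorines one carbon further out. The fluoro member should follow with the same effect, which the forecaster mistakenly took to be at lower strength: a fluorine on the methylene carbon pulls harder on the carbonyl than a difluoromethyl group there does. The forecaster judged that the 2-furyl member would have the highest barrier, since its ring would hardly withdraw from the carbonyl.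

Now we bring in energies: unless something else is named, an energy here is an electronic energy at ωB97M-V/def2-TZVP on geometries from B3LYP-D3(BJ)/def2-SVP in the gas phase and a barrier is counted from the separated molecules. How high are the barriers, then? The blind forecast that the barriers would rise in the order the methoxycarbonyloxy member, the difluoromethyl member, the fluoro member and the 2-furyl member does not hold: in rising order of the barrier in electronic energy above the separated molecules at ωB97M-V/def2-TZVP//B3LYP-D3(BJ)/def2-SVP in the gas phase: the fluoro member, 14.1 kcal/mol, and the methoxycarbonyloxy member, 14.6 kcal/mol, about the same; the 2-furyl member, 16.7 kcal/mol, and the difluoromethyl member, 17.1 kcal/mol, about the same. The calculation spreads them over a range of 3.0 kcal/mol between the lowest and the highest value of the barrier in electronic energy above the separated molecules at ωB97M-V/def2-TZVP//B3LYP-D3(BJ)/def2-SVP in the gas phase in the series.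

Which other quantity changes from member to member? Try the reaction energy.

In rising order of the reaction energy in electronic energy between the separate, relaxed molecules of the two sides at ωB97M-V/def2-TZVP//B3LYP-D3(BJ)/def2-SVP in the gas phase: the 2-furyl member, -4.3 kcal/mol, and the methoxycarbonyloxy member, -4.3 kcal/mol, and the fluoro member, -4.2 kcal/mol, and the difluoromethyl member, -3.7 kcal/mol, about the same.

Next come the transition states themselves. The charges are IAO charges and the bond orders are of Wiberg's kind, in the IAO basis, at B3LYP-D3(BJ)/def2-SVP. The transition state is central in all four members.

Take the carbon-carbon bond that is forming. The optimised structures have C4-C5 measuring 1.75 Å at the transition state of the 2-furyl member and C4-C5 measuring 1.79 Å at the transition state of the fluoro member. Beside these stand C4-C5 measuring 1.80 Å at the transition state of the methoxycarbonyloxy member and C4-C5 measuring 1.76 Å at the transition state of the difluoromethyl member.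

Does the C4-C5 distance at the transition state go along with the barrier?

Among the four members, in every pair that differs in both, the lower barrier in electronic energy above the separated molecules at ωB97M-V/def2-TZVP//B3LYP-D3(BJ)/def2-SVP in the gas phase goes with the longer C4-C5 distance at the transition state; in one further pair the barrier differs though that distance does not.

Turn now to the carbon-oxygen bond. Here you meet C2-O3 measuring 2.12 Å at the transition state of the 2-furyl member and C2-O3 measuring 2.10 Å at the transition state of the fluoro member. The other two members come in with C2-O3 measuring 2.13 Å at the transition state of the methoxycarbonyloxy member and C2-O3 measuring 2.11 Å at the transition state of the difluoromethyl member.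

How do the two bonds stand to each other in each member? At the transition state of the 2-furyl member, C2-O3 is less advanced than C4-C5, and at the transition state of the fluoro member, C2-O3 is less advanced than C4-C5. At the transition state of the methoxycarbonyloxy member, C2-O3 is less advanced than C4-C5, and at the transition state of the difluoromethyl member, C2-O3 is less advanced than C4-C5.

What about the two atoms of the aldehyde group? The calculation places a charge of -0.58 e on O3 at the transition state of the 2-furyl member and a charge of -0.55 e on O3 at the transition state of the fluoro member. With them go a charge of -0.56 e on O3 at the transition state of the methoxycarbonyloxy member and a charge of -0.57 e on O3 at the transition state of the difluoromethyl member. Its partner atom carries a charge of 0.14 e on C5 at the transition state of the 2-furyl member and a charge of 0.12 e on C5 at the transition state of the fluoro member. The set closes with a charge of 0.13 e on C5 at the transition state of the methoxycarbonyloxy member and a charge of 0.14 e on C5 at the transition state of the difluoromethyl member.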